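Picture what the forecaster had on the desk: the two drawn molecules, the list of bonds that change, and the question. What was missing? Every number of the calculation. Here is the reaction as drawn: `CS/[CH:1]=[CH:8]/[CH:4]=[CH2:5].CN(C)C(=O)[CH:2]=[CH2:9]>>CS[C@H:1]1[CH:8]=[CH:4][CH2:5][C@H:2](C(=O)N(C)C)[CH2:9]1`. For names, partner A is `[CH2:5]=[CH:4]/[CH:8]=[CH:1]/SC`, which bears C1, C4, C5 and C8, and partner B is `[CH2:9]=[CH:2]C(=O)N(C)C`, which bears C2 and C9. You can read the essentials off the drawing. The methylthio group sits on C1, at one end of the four-carbon chain C1, C8, C4, C5. The dimethylamide group sits on C2, and C9 is a plain methylene end. C5-C2 forms and C1-C9 forms, so a six-membered ring closes in the product.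

How did the reasoning go from there? The forecaster reasoned that the methylthio group would push electron density toward the other end of the chain, at C5. It thought that the amide group would leave the biggest share of the empty orbital on C9. The forecaster judged that C5-C2 should therefore be the shorter of the two new contacts at the saddle point, and that C1-C9 should be the longer one. The forecaster judged both substituents to be moderate in their effect, so it expected the barrier of a moderately activated cycloaddition. From the two lengths it pictured, the forecaster concluded that the transition state would be central.

Now to the computed saddle point, where the reacting atoms form a ring of six atoms and the approach is exo. Start with geometry, one bond at a time. The optimised structure has C5-C2 measuring 2.32 Å at the transition state. On this distance, the forecast of 2.15 Å for C5-C2 was 0.17 Å too short. What about the other contact? There you find C1-C9 measuring 2.12 Å. The forecast of 2.40 Å for C1-C9 was 0.28 Å too long.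

Lengths alone do not tell you how far the bonding has come, and for that you need a convention: by bond order is meant the Wiberg bond order in the IAO basis, by charge the IAO charge, at B3LYP-D3(BJ)/def2-SVP. By this count, C5-C2 has made 34% of its change in bond order at the transition state, and C1-C9 has made 43% of its change in bond order. For the pair as a whole, on average the two forming bonds stand at 38% of their change in bond order. Where on the path does that put the saddle point? The blind forecast that the transition state would be central does not hold: the transition state is early.

That leaves the height of the climb. Before any energy you need to know how it is counted: the level is ωB97M-V/def2-TZVP//B3LYP-D3(BJ)/def2-SVP in the gas phase and the energies are given in enthalpy, unless something else is named; a barrier is counted from the separated molecules. What does each partner pay to reach its shape at the saddle point? In the breakdown, the 20.3 kcal/mol of electronic energy to distort partner A, the 10.8 kcal/mol of electronic energy to distort partner B and the electronic interaction energy of -21.6 kcal/mol between them add up to the barrier of 9.5 kcal/mol in electronic energy above the separated molecules at B3LYP-D3(BJ)/def2-SVP in the gas phase. Then comes the figure that was asked for. The calculation gives a barrier of 16.8 kcal/mol in enthalpy above the separated molecules at ωB97M-V/def2-TZVP//B3LYP-D3(BJ)/def2-SVP in the gas phase. Set against it, the blind forecast of 20.5 kcal/mol for the barrier in enthalpy above the separated molecules at ωB97M-V/def2-TZVP//B3LYP-D3(BJ)/def2-SVP in the gas phase was 3.7 kcal/mol too high.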